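A forecaster of this step had the drawn structures before it, along with the bonds that change, the level and the medium, and it had no number from the calculation. The reaction as drawn is `C1CC[CH:9]=[N+:5]([O-:8])C1.CC[C:4]#[C:1]C>>CC[C:4]1=[C:1](C)[C@@H:9]2CCCC[N:5]2[O:8]1`. As drawn, from left to right, this step is a 1,3-dipolar cycloaddition of a nitrone to an alkyne. Partner A is `[O-:8][N+:5]1=[CH:9]CCCC1`, which bears N5, O8 and C9, and partner B is `C[C:1]#[C:4]CC`, which bears C1 and C4.

Partner A is a six-membered ring made of N5, C9 and four methylene carbons. C9 is doubly bonded to N5, which carries a formal positive charge, and O8 on N5 carries a formal negative charge. Partner B is an open chain in which C1 and C4 share a triple bond. C1 bears a methyl group and C4 bears an ethyl group. Two bonds form, C9-C1 and O8-C4. C9-N5 drops to a single bond, and C1-C4 is drawn triple on the left and double on the right. The two new bonds close a five-membered ring of C9, C1, C4, O8 and N5, and the product `CC[C:4]1=[C:1](C)[C@@H:9]2CCCC[N:5]2[O:8]1` has this ring fused to the six-membered ring through C9-N5.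

The forecaster reasoned that the alkyne would have to bend its substituents out of line on the way to the new ring. It reasoned that the alkyl groups on both alkyne carbons would add mild resistance, chiefly at O8-C4 on the ethyl side. From these points the forecaster inferred a barrier above the complex of the two partners. The forecaster expected C9-C1 to be the shorter of the two forming bonds at the transition state, since it mistook C9 for the more nucleophilic end toward an alkyne with alkyl groups alone, though in a nitrone the nucleophilic end is the oxygen. It expected both distances to stay clear of the final bond lengths and the alkyne to be only partly bent. It concluded that the transition state would be central.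

The calculation now takes over. The reacting atoms C9, C1, C4, O8 and N5 form a ring of five atoms at the transition state. What do the two forming bonds measure there? The optimised structure has C9-C1 measuring 2.23 Å at the transition state. The forecast of 2.25 Å for C9-C1 is 0.02 Å longer than the calculated value and counts as a hit. The carbon-oxygen contact comes out as O8-C4 measuring 2.12 Å. The forecast of 2.35 Å for O8-C4 is 0.23 Å longer than the calculated value. The forecast that C9-C1 would be the shorter of the two forming bonds does not hold. For comparison, the finished ring has C9-C1 measuring 1.53 Å at the product end of the path and O8-C4 measuring 1.39 Å.

How far have the bonds come at this point? Bond orders are Wiberg bond orders in the IAO basis and charges are IAO charges, at B3LYP-D3(BJ)/def2-SVP. The bond order of C9-C1 at the transition state, 0.32, and that of O8-C4, 0.30, are about the same. Among the bonds of the two partners, the structure shows a C9-N5 bond order of 1.38 at the transition state, a C1-C4 bond order of 2.43 and an O8-N5 bond order of 1.21. C9-C1 has covered 33% of the way to its product bond order, and O8-C4 has covered 29% of the way to its product bond order. On average the two forming bonds stand at 31% of their change in bond order, and the calculation gives a synchronicity of 0.95 at the transition state. At the transition state, C9-C1 and O8-C4 are about equally far along. Along the path the bonds change in one stage. The blind forecast that the transition state would be central does not hold: this is an early transition state.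

The energies come next. The setting, unless another is named: electronic energy, PBE0-D3(BJ)/def2-TZVP//B3LYP-D3(BJ)/def2-SVP, the gas phase, with a barrier measured from the complex of the two partners. Which orbitals face each other? Partner A has the HOMO of partner A at -5.6 eV at B3LYP-D3(BJ)/def2-SVP and the LUMO of partner A at -0.4 eV at B3LYP-D3(BJ)/def2-SVP. Partner B has the HOMO of partner B at -6.7 eV at B3LYP-D3(BJ)/def2-SVP and the LUMO of partner B at 1.2 eV at B3LYP-D3(BJ)/def2-SVP. The gap from the HOMO of partner B to the LUMO of partner A at B3LYP-D3(BJ)/def2-SVP, 6.3 eV, is smaller than the gap from the HOMO of partner A to the LUMO of partner B at B3LYP-D3(BJ)/def2-SVP, 6.9 eV. The charge on the two partners points slightly the other way: partner A has given up 0.03 e of charge at the transition state, and partner B has taken up 0.03 e of charge at the transition state. At the oxygen end, the calculation sets -0.53 e on O8 at the reactant end of the path beside -0.46 e on O8 at the transition state. Its partner atom has -0.06 e on C4 at the reactant end of the path and 0.01 e on C4 at the transition state.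

What does it cost to bring the two molecules into this geometry? The electronic distortion energy of partner A at B3LYP-D3(BJ)/def2-SVP in the gas phase, 11.5 kcal/mol, and that of partner B, 12.0 kcal/mol, are about the same. The 11.5 kcal/mol of electronic energy to distort partner A, the 12.0 kcal/mol of electronic energy to distort partner B and the electronic interaction energy of -16.3 kcal/mol between them add up to the barrier of 7.2 kcal/mol in electronic energy above the separated molecules at B3LYP-D3(BJ)/def2-SVP in the gas phase. Across the whole step the calculation has a -40.2 kcal/mol reaction energy at PBE0-D3(BJ)/def2-TZVP//B3LYP-D3(BJ)/def2-SVP in the gas phase, in electronic energy, between the minima at the two ends of the path. For the climb from the complex, the calculation gives a 17.1 kcal/mol barrier at PBE0-D3(BJ)/def2-TZVP//B3LYP-D3(BJ)/def2-SVP in the gas phase, in electronic energy, above the complex of the two partners. The blind forecast of 18.5 kcal/mol for the barrier in electronic energy above the complex of the two partners at PBE0-D3(BJ)/def2-TZVP//B3LYP-D3(BJ)/def2-SVP in the gas phase lies 1.4 kcal/mol over the calculated value and counts as a hit.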